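The reactant side holds a single molecule: an amide nitrogen that carries a methyl group, a nitroso group and an acetyl group. The whole change reads `C[N:5]([N:9]=O)[C:6](=O)[CH3:7]>>C[N:5]=[C:6]=O.O=[N:9][CH3:7]`. On the product side stand an isocyanate with a methyl group on nitrogen and a nitroso compound with a methyl group on nitrogen. One bond forms, C7-N9, and two bonds break, C7-C6 and N5-N9. The reacting atoms close a ring of four atoms at the transition state.

In the calculation at the product end of the path the product molecules lie side by side in one complex.

Reactant end of the path, transition state, product end: in that order, the labelled atoms' IAO charges, at B3LYP-D3(BJ)/def2-SVP, in e: C7 -0.44, -0.50, -0.32; C6 0.44, 0.47, 0.49; N5 -0.05, -0.25, -0.29; N9 0.12, 0.20, 0.09.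

N5 is the amide nitrogen, the atom between the carbonyl carbon and the nitroso nitrogen, and it keeps its methyl group on both sides of the drawing. For this atom the computed charges show that on the way to the transition state N5 has become more negative by 0.20 e: the largest such shift among the labelled atoms.

The Wiberg bond orders (IAO basis, at B3LYP-D3(BJ)/def2-SVP) of the bonds that change, again at the reactant end of the path, the transition state and the product end: C7-N9 0.01, 0.42, 1.02; C7-C6 1.00, 0.35, 0.00; N5-N9 1.21, 0.45, 0.00; N5-C6 1.05, 1.57, 2.03.

C7 is the methyl carbon of the acetyl group; as drawn it leaves the carbonyl carbon C6 and ends on the nitroso nitrogen N9. According to the bond orders, of the bonds that form or break, C7-C6, which breaks, has come furthest at the transition state, 65% of its change in bond order, and C7-N9, which forms, least, 41%.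

Over the bonds that form or break (C7-N9, C7-C6 and N5-N9), and not over those that only change their order, the synchronicity at the transition state comes to 0.86; at 1 all of them would have gone through the same share of their change in bond order.

The transition state has a single imaginary frequency of 548i cm-1; of the stretching of the three forming and breaking bonds in that mode C7-C6 makes up the largest share, 69%.

Reactant end of the path, transition state, product end: in that order, the sum of the Wiberg orders of the changing bonds that end at one atom: N5 (N5-N9 and N5-C6): 2.26, 2.02, 2.03, the transition state's neither the lowest nor the highest of the three by as much as 0.10.

For the passage of the acetyl methyl group to the nitroso nitrogen through the ring of four atoms the calculation gives a barrier of 83.9 kcal/mol in electronic energy above the minimum at the reactant end of the path at ωB97M-V/def2-TZVP//B3LYP-D3(BJ)/def2-SVP in the gas phase.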